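Start with what sits on the reacting atoms. Take the step as drawn: `CCC[C:1]([CH:7]=[CH2:9])=[CH2:3].NC(=O)[CH:5]=[CH2:2]>>CCC[C:1]1=[CH:7][CH2:9][CH2:2][C@@H:5](C(N)=O)[CH2:3]1`. C1 carries a propyl chain and is joined to the methylene end C3 and to C7, whose neighbour C9 is a second methylene end. On the other molecule, C5 carries the carbamoyl group and C2 is a bare methylene end. What must change? C9-C2 forms and C3-C5 forms, so a six-membered ring closes. C7-C1 rises to a double bond, while C9-C7, C1-C3 and C2-C5 each drop to a single bond.

The step drawn here, read from left to right, is a Diels-Alder reaction.

What would you forecast from these structures alone? One would expect the carbamoyl group to make this alkene more reactive than a bare one. The forecaster reasoned that the nitrogen lone pair should weaken that effect. The forecaster thought the barrier should suit an alkyl diene meeting an amide-activated alkene. The forecaster judged that trading two pi bonds for two sigma bonds should release the energy of a cyclohexene-forming cycloaddition.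

So how high is the climb? You need a convention first. Unless the sentence names something else, read every energy as electronic energy at ωB97M-V/def2-TZVP on geometries from B3LYP-D3(BJ)/def2-SVP in the gas phase and every barrier as measured from the separated molecules. The path in question is the exo one, with the reacting atoms in a ring of six. The calculation finds a 17.3 kcal/mol barrier at ωB97M-V/def2-TZVP//B3LYP-D3(BJ)/def2-SVP in the gas phase, in electronic energy, above the separated molecules. On the height of this climb, the blind forecast of 18.0 kcal/mol for the barrier in electronic energy above the separated molecules at ωB97M-V/def2-TZVP//B3LYP-D3(BJ)/def2-SVP in the gas phase proved 0.7 kcal/mol too high, which counts as a hit.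

Now go from one kind of energy to the next. Include the zero-point energy and you have an 18.9 kcal/mol barrier at ωB97M-V/def2-TZVP//B3LYP-D3(BJ)/def2-SVP in the gas phase, in electronic energy with zero-point energy, above the separated molecules. The enthalpy of activation is the enthalpy difference between the transition state and the starting point, which takes in zero-point and thermal energy and the pressure-volume term. For this step you get an 18.2 kcal/mol barrier at ωB97M-V/def2-TZVP//B3LYP-D3(BJ)/def2-SVP in the gas phase, in enthalpy, above the separated molecules. Turn to free energy, and the climb comes out as a 31.7 kcal/mol barrier at ωB97M-V/def2-TZVP//B3LYP-D3(BJ)/def2-SVP in the gas phase, in free energy (harmonic, 1 atm), above the separated molecules. Treat the low modes after Grimme and you reach a 32.5 kcal/mol barrier at ωB97M-V/def2-TZVP//B3LYP-D3(BJ)/def2-SVP in the gas phase, in free energy (low modes after Grimme, 1 atm), above the separated molecules. Change the standard state, and the two treatments give a 29.8 kcal/mol barrier at ωB97M-V/def2-TZVP//B3LYP-D3(BJ)/def2-SVP in the gas phase, in free energy (harmonic, 1 M), above the separated molecules and a 30.6 kcal/mol barrier at ωB97M-V/def2-TZVP//B3LYP-D3(BJ)/def2-SVP in the gas phase, in free energy (low modes after Grimme, 1 M), above the separated molecules.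

From where do you count? So far every climb began at the separated molecules. The two partners also form a complex, and from that minimum you find a 19.5 kcal/mol barrier at ωB97M-V/def2-TZVP//B3LYP-D3(BJ)/def2-SVP in the gas phase, in electronic energy, above the complex of the two partners. In free energy the same start gives a 23.7 kcal/mol barrier at ωB97M-V/def2-TZVP//B3LYP-D3(BJ)/def2-SVP in the gas phase, in free energy (harmonic, 1 atm), above the complex of the two partners. Counted from the complex of the two partners the barrier in electronic energy at B3LYP-D3(BJ)/def2-SVP in the gas phase is 3.6 kcal/mol higher than counted from the separated molecules. One caution: in a basis of this size each partner borrows the other's basis functions once the two are close, which lowers the complex and the transition state by a few kcal/mol against the separated molecules (basis-set superposition).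

Where does the step lead? The path has a reaction energy of -39.6 kcal/mol at ωB97M-V/def2-TZVP//B3LYP-D3(BJ)/def2-SVP in the gas phase, in electronic energy, between the minima at the two ends of the path. A further value is a reaction energy of -38.0 kcal/mol at B3LYP-D3(BJ)/def2-SVP in the gas phase, in electronic energy, between the minima at the two ends of the path. The two sides show a reaction energy of -48.0 kcal/mol at ωB97M-V/def2-TZVP//B3LYP-D3(BJ)/def2-SVP in the gas phase, in electronic energy, between the separate, relaxed molecules of the two sides. The blind forecast of -40.0 kcal/mol for the reaction energy in electronic energy between the separate, relaxed molecules of the two sides at ωB97M-V/def2-TZVP//B3LYP-D3(BJ)/def2-SVP in the gas phase proved 8.0 kcal/mol too high.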